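`[BH3-:4][NH3+:5].C/[CH:7]=[N:6]/C>>[BH2:4][NH2:5].C[CH2:7][NH:6]C`

`[BH3-:4][NH3+:5].C/[N:6]=[CH:7]/C1OCCO1>>[BH2:4][NH2:5].C[NH:6][CH2:7]C1OCCO1`

The two reactions drawn here belong to one class: read from left to right, each is a transfer of two hydrogens from an amine borane to an imine.

The same amine borane reacts in the methyl member and in the 1,3-dioxolan-2-yl member: boron B4 and nitrogen N5 are joined by a single bond, with a formal negative charge on B4 and a formal positive charge on N5. B4 carries three hydrogens, H4 among them, and N5 carries three, H5 among them. Both imines also share a reacting unit: the double bond C7-N6, with a methyl group on N6 and one hydrogen on C7. In both members, H5-N6 and H4-C7 form, while H5-N5 and B4-H4 break, and C7-N6 drops to a single bond. The one group that is changed is the substituent on C7, an atom that gains a bond. It is a methyl group in the methyl member. In the 1,3-dioxolan-2-yl member it is a saturated five-membered ring with two oxygen atoms, joined to C7 through the ring carbon between those oxygens. Each reaction gives aminoborane, with two hydrogens on B4 and two on N5, and a secondary amine, in which N6 bears the former H5, its methyl group and C7, and C7 bears two hydrogens, the former H4 among them, and the changed group.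

The energies at both levels rest on the geometries optimised at B3LYP-D3(BJ)/def2-SVP; the barriers are given in electronic energy, in the gas phase; which barrier is the lower is said only for gaps over 1.0 kcal/mol; both members' barriers are counted from the separated molecules.

For the methyl member the barrier at M06-2X/def2-TZVP is 10.8 kcal/mol, for the 1,3-dioxolan-2-yl member it is 7.3 kcal/mol: the 1,3-dioxolan-2-yl member has the lower barrier, by 3.5 kcal/mol.

The barriers at ωB97M-V/def2-TZVP are 12.7 kcal/mol for the methyl member and 9.7 kcal/mol for the 1,3-dioxolan-2-yl member; the gap is 3.0 kcal/mol, and the lower barrier is the 1,3-dioxolan-2-yl member's.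

The methyl member's barrier moves by +1.9 kcal/mol from M06-2X/def2-TZVP to ωB97M-V/def2-TZVP, the 1,3-dioxolan-2-yl member's by +2.4 kcal/mol; the gap, the 1,3-dioxolan-2-yl member's barrier less the methyl member's, goes from -3.5 kcal/mol to -3.0 kcal/mol: a move of 0.5 kcal/mol.

With 148 pairs of 122 reactions of this class counted, the median size of a barrier's move is 1.8 kcal/mol, that of a gap's move 0.3 kcal/mol; 0.6 kcal/mol or less is the move of eight gaps in ten; of the 90 pairs whose gap is called at M06-2X/def2-TZVP, the order at ωB97M-V/def2-TZVP is the same in 80, the reverse in none and too close to call in 10; this pair is one of those counted.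

Where a further pair of the class comes in, take the gap at M06-2X/def2-TZVP as the estimate of the gap at ωB97M-V/def2-TZVP, usually to within 0.6 kcal/mol; a barrier by itself moves by 1.8 kcal/mol in the median, at least twice as far as a gap (0.3 kcal/mol); the 0.6 kcal/mol comes from the spread of the gaps' moves and says nothing of the error of either level.

With 0.5 kcal/mol, the move of this pair's gap lies within the allowance of 0.6 kcal/mol; and the order stands: the lower barrier is the 1,3-dioxolan-2-yl member's at M06-2X/def2-TZVP and at ωB97M-V/def2-TZVP.

How often such an estimate holds was counted on some computed cases of the class; for further cases it may hold less often.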